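The bonds to make in `[CH2:5]=[CH:6][CH:8]=[CH2:4].COC(=O)C[CH:2]=[O:9]>>COC(=O)C[C@H:2]1[CH2:5][CH:6]=[CH:8][CH2:4][O:9]1` are C5-C2 and C4-O9. Along the diene, C5-C6 and C8-C4 each drop to a single bond, and C6-C8 rises to a double bond. In the aldehyde, C2-O9 drops to a single bond. C2 carries the side chain with the ester group, and the drawn product is a six-membered ring containing O9, with that side chain on C2.

The step drawn here, read from left to right, is a hetero-Diels-Alder reaction of a diene with a heterodienophile.

The calculation locates a saddle point for this step, where the reacting atoms form a ring of six atoms in an endo arrangement. That saddle point and the minima on both sides were optimised at B3LYP-D3(BJ)/def2-SVP, and every other level here is a single point on those geometries. As someone planning a synthesis, I want a figure for the barrier, yet a barrier is always a barrier at some level. How far does the figure differ from level to level? How high is it at each one? For the baseline, the level is B3LYP-D3(BJ)/def2-SVP in the gas phase, the energies are given in electronic energy and a barrier is counted from the separated molecules, unless something else is named.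

Take the basis set alone to begin with: in electronic energy in the gas phase, the change from B3LYP-D3(BJ)/def2-SVP to B3LYP-D3(BJ)/def2-TZVP//B3LYP-D3(BJ)/def2-SVP raises the barrier, counted from the separated molecules, by 4.1 kcal/mol. Staying with that basis set and taking another functional, in electronic energy in the gas phase, the change from B3LYP-D3(BJ)/def2-SVP to PBE0-D3(BJ)/def2-TZVP//B3LYP-D3(BJ)/def2-SVP moves the barrier, counted from the separated molecules, by 0.9 kcal/mol: the two values count as about the same. The third level brings its own functional and its own basis set: in electronic energy in the gas phase, the change from B3LYP-D3(BJ)/def2-SVP to M06-2X/6-31G(d)//B3LYP-D3(BJ)/def2-SVP raises the barrier, counted from the separated molecules, by 1.3 kcal/mol.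

Now the barriers themselves, in the same order. The step starts out with a barrier of 17.7 kcal/mol at B3LYP-D3(BJ)/def2-SVP in the gas phase, in electronic energy, above the separated molecules. The next value is a barrier of 21.8 kcal/mol at B3LYP-D3(BJ)/def2-TZVP//B3LYP-D3(BJ)/def2-SVP in the gas phase, in electronic energy, above the separated molecules. Then comes a barrier of 18.6 kcal/mol at PBE0-D3(BJ)/def2-TZVP//B3LYP-D3(BJ)/def2-SVP in the gas phase, in electronic energy, above the separated molecules. The last entry is a barrier of 19.0 kcal/mol at M06-2X/6-31G(d)//B3LYP-D3(BJ)/def2-SVP in the gas phase, in electronic energy, above the separated molecules.

The other end of the path is the finished ring, and a planner asks the same question of it: what does the whole conversion come to in energy? The baseline entry is a reaction energy of -28.2 kcal/mol at B3LYP-D3(BJ)/def2-SVP in the gas phase, in electronic energy, between the separate, relaxed molecules of the two sides. Next stands a reaction energy of -20.5 kcal/mol at B3LYP-D3(BJ)/def2-TZVP//B3LYP-D3(BJ)/def2-SVP in the gas phase, in electronic energy, between the separate, relaxed molecules of the two sides. Then comes a reaction energy of -30.6 kcal/mol at PBE0-D3(BJ)/def2-TZVP//B3LYP-D3(BJ)/def2-SVP in the gas phase, in electronic energy, between the separate, relaxed molecules of the two sides. The last entry is a reaction energy of -34.6 kcal/mol at M06-2X/6-31G(d)//B3LYP-D3(BJ)/def2-SVP in the gas phase, in electronic energy, between the separate, relaxed molecules of the two sides.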